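A forecaster working blind on this case had the reaction as drawn before it: `N#CC[N:7]=[N+:2]=[N-:6].C[C:4]#[C:1]C1CCCC1>>C[c:4]1[n:7](CC#N)[n:2][n:6][c:1]1C1CCCC1`. It had the structures and the two bonds that form, N7-C4 and N6-C1, and it had no energy, no length and no charge from the calculation.

The step drawn here, read from left to right, is a 1,3-dipolar cycloaddition of an azide to an alkyne. Partner A is `N#CC[N:7]=[N+:2]=[N-:6]`, which bears N2, N6 and N7, and partner B is `C[C:4]#[C:1]C1CCCC1`, which bears C1 and C4. Partner A carries the cyanomethyl group on N7, and N6 stands at the free end of the azide with no substituent. Partner B is an internal alkyne with a methyl group on C4 and a cyclopentyl group on C1. The drawn product carries a five-membered ring of three nitrogen atoms and two carbon atoms. The cyanomethyl, methyl and cyclopentyl groups all stay on the atoms that bore them.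

From these structures the forecaster reasoned that the cost of the step would lie in bending both partners out of line. It thought that the cyano group would make partner A a somewhat better match for the triple bond than a plain alkyl azide would be. It reasoned that the two alkyl groups on partner B would leave that triple bond neither activated nor strongly polarized, and it judged the barrier from these considerations. On the lengths, the forecaster expected the cyclopentyl group on C1 to face the unsubstituted N6. It expected the methyl-bearing C4 to meet the substituted N7, and it mistakenly thought N7 the less nucleophilic end of the dipole, though in an azide the substituted nitrogen is the more nucleophilic end. The forecaster concluded that N6-C1 would be the shorter of the two forming bonds, with N7-C4 a little longer. Finally, the forecaster pictured a central transition state. It reasoned that the bending of each partner would be partly complete by the time the ring began to close.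

The geometry of the path comes up for discussion next. The path runs in one stage, over a saddle point with a single imaginary frequency of 366i cm-1. Of the stretching of the two forming bonds in the imaginary mode, N7-C4 makes up 36%, and of the stretching of the two forming bonds in the imaginary mode, N6-C1 makes up 64%. The optimised structure has N7-C4 measuring 2.28 Å at the transition state. The forecast of 2.29 Å for N7-C4 came out 0.01 Å too long, which counts as a hit. The other new bond appears as N6-C1 measuring 2.15 Å. The forecast of 2.22 Å for N6-C1 came out 0.07 Å too long, which counts as a hit. Set side by side, N7-C4 at the transition state, 2.28 Å, is longer than N6-C1, 2.15 Å. The closed ring has N7-C4 measuring 1.37 Å at the product end of the path and N6-C1 measuring 1.37 Å.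

Lengths alone leave open how far each bond has come, and for that question the charges are IAO charges and the bond orders are of Wiberg's kind, in the IAO basis, at B3LYP-D3(BJ)/def2-SVP. The saddle point shows N7-C4 with a bond order of 0.23 at the transition state and N6-C1 with a bond order of 0.30. The bonds of the two partners appear there as N2-N6 with a bond order of 2.12 and C4-C1 with a bond order of 2.47. N7-C4 has covered 19% of the way to its product bond order, and N6-C1 has covered 23% of the way to its product bond order. On average the two forming bonds stand at 21% of their change in bond order. The blind forecast that the transition state would be central does not hold: the transition state is early.

The two alkyne carbons start with C4 with a charge of -0.07 e at the reactant end of the path and C1 with a charge of -0.07 e. The saddle point has C4 with a charge of -0.01 e at the transition state and C1 with a charge of -0.06 e.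

The frontier orbitals of the two partners belong to the same discussion, with the HOMO of partner B at -6.7 eV at B3LYP-D3(BJ)/def2-SVP and the LUMO of partner A at -1.6 eV at B3LYP-D3(BJ)/def2-SVP as the pair of interest. On the two possible pairings, the gap from the HOMO of partner B to the LUMO of partner A at B3LYP-D3(BJ)/def2-SVP, 5.1 eV, is smaller than the gap from the HOMO of partner A to the LUMO of partner B at B3LYP-D3(BJ)/def2-SVP, 9.1 eV.

The energies remain, and for them here the level is ωB97M-V/def2-TZVP//B3LYP-D3(BJ)/def2-SVP in the gas phase, energies are told in electronic energy and a barrier is measured from the complex of the two partners, save where something else is named. The bending that the two partners undergo has a price: the electronic distortion energy of partner A at B3LYP-D3(BJ)/def2-SVP in the gas phase, 19.5 kcal/mol, is larger than that of partner B, 9.0 kcal/mol. Against that price stands an electronic interaction energy of -15.0 kcal/mol between the two distorted partners at the transition state at B3LYP-D3(BJ)/def2-SVP in the gas phase. The 19.5 kcal/mol of electronic energy to distort partner A, the 9.0 kcal/mol of electronic energy to distort partner B and the electronic interaction energy of -15.0 kcal/mol between them add up to the barrier of 13.5 kcal/mol in electronic energy above the separated molecules at B3LYP-D3(BJ)/def2-SVP in the gas phase. Closing the ring comes with a reaction energy of -69.5 kcal/mol at ωB97M-V/def2-TZVP//B3LYP-D3(BJ)/def2-SVP in the gas phase, in electronic energy, between the minima at the two ends of the path. For the climb itself, the calculation then gives a barrier of 23.9 kcal/mol at ωB97M-V/def2-TZVP//B3LYP-D3(BJ)/def2-SVP in the gas phase, in electronic energy, above the complex of the two partners. The blind forecast of 27.0 kcal/mol for the barrier in electronic energy above the complex of the two partners at ωB97M-V/def2-TZVP//B3LYP-D3(BJ)/def2-SVP in the gas phase came out 3.1 kcal/mol too high.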